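The ring in which the bonds change comes from this reaction: `C/[C:7](C1CCCC1)=[S+:5]\[O-:3].CC(=O)[C:1]#[CH:9]>>CC(=O)[C:1]1=[CH:9][C@@:7](C)(C2CCCC2)[S:5][O:3]1`. At the saddle point the reacting atoms C7, S5, O3, C1 and C9 form a ring of five atoms.

As drawn, from left to right, this step is a 1,3-dipolar cycloaddition of a sulfine (a thiocarbonyl oxide) to an alkyne.

Which bonds close that ring? C7 carries the methyl and cyclopentyl groups and is double-bonded to S5, which holds O3. C1 and C9 are the alkyne carbons, and C1 bears the acetyl group. Two bonds form: C7-C9 and O3-C1. C7-S5 drops to a single bond. C9-C1 is triple as drawn and double in the product.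

What stays open is how high the saddle point stands, what the reaction energy is, and how far each number differs from level to level.

Start with the level of the geometries. The saddle point and the minima on both sides were optimised at B3LYP-D3(BJ)/def2-SVP, and every other level below is a single point on those geometries. Unless something else is named, an energy here is an electronic energy at B3LYP-D3(BJ)/def2-SVP in the gas phase, and a barrier is counted from the separated molecules. The calculation gives a 7.6 kcal/mol barrier in electronic energy above the separated molecules at B3LYP-D3(BJ)/def2-SVP in the gas phase. For the whole step, the computed value is a reaction energy of -67.3 kcal/mol in electronic energy between the separate, relaxed molecules of the two sides at B3LYP-D3(BJ)/def2-SVP in the gas phase.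

What does a change of basis set alone give? On the same geometries the saddle point comes out with a 15.4 kcal/mol barrier in electronic energy above the separated molecules at B3LYP-D3(BJ)/def2-TZVP//B3LYP-D3(BJ)/def2-SVP in the gas phase. In electronic energy in the gas phase, the change from B3LYP-D3(BJ)/def2-SVP to B3LYP-D3(BJ)/def2-TZVP//B3LYP-D3(BJ)/def2-SVP raises the barrier, counted from the separated molecules, by 7.8 kcal/mol. Between the two sides stands a reaction energy of -47.8 kcal/mol in electronic energy between the separate, relaxed molecules of the two sides at B3LYP-D3(BJ)/def2-TZVP//B3LYP-D3(BJ)/def2-SVP in the gas phase.

Next comes a level with a basis set of its own. Its result for the saddle point is a 15.9 kcal/mol barrier in electronic energy above the separated molecules at B3LYP/6-31G(d)//B3LYP-D3(BJ)/def2-SVP in the gas phase. In electronic energy in the gas phase, the change from B3LYP-D3(BJ)/def2-SVP to B3LYP/6-31G(d)//B3LYP-D3(BJ)/def2-SVP raises the barrier, counted from the separated molecules, by 8.3 kcal/mol. The step as a whole has a reaction energy of -57.4 kcal/mol in electronic energy between the separate, relaxed molecules of the two sides at B3LYP/6-31G(d)//B3LYP-D3(BJ)/def2-SVP in the gas phase.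

And a different functional on the basis set of the geometries? Here the computed figure is a 13.1 kcal/mol barrier in electronic energy above the separated molecules at ωB97X-D/def2-SVP//B3LYP-D3(BJ)/def2-SVP in the gas phase. In electronic energy in the gas phase, the change from B3LYP-D3(BJ)/def2-SVP to ωB97X-D/def2-SVP//B3LYP-D3(BJ)/def2-SVP raises the barrier, counted from the separated molecules, by 5.5 kcal/mol. Its value for the whole step is a reaction energy of -71.7 kcal/mol in electronic energy between the separate, relaxed molecules of the two sides at ωB97X-D/def2-SVP//B3LYP-D3(BJ)/def2-SVP in the gas phase.

One level remains, which differs from the level of the geometries in functional and in basis set. The saddle point there comes out with an 18.9 kcal/mol barrier in electronic energy above the separated molecules at M06-2X/def2-TZVP//B3LYP-D3(BJ)/def2-SVP in the gas phase. The two sides stand at a reaction energy of -54.6 kcal/mol in electronic energy between the separate, relaxed molecules of the two sides at M06-2X/def2-TZVP//B3LYP-D3(BJ)/def2-SVP in the gas phase. In electronic energy in the gas phase, the change from B3LYP-D3(BJ)/def2-SVP to M06-2X/def2-TZVP//B3LYP-D3(BJ)/def2-SVP raises the barrier, counted from the separated molecules, by 11.3 kcal/mol.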